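Take the step `CS/[CH:6]=[CH:2]/[CH:9]=[CH2:8].COC(OC)[CH:5]=[O:4]>>COC(OC)[C@H:5]1[CH2:8][CH:9]=[CH:2][C@H:6](SC)[O:4]1` and start with what sits on the reacting atoms. C6, one end of the diene, carries a methylthio group through its sulfur, and C8, the other end, is a bare methylene. C2 and C9 lie between them. On the other molecule, C5 is an aldehyde carbon with one hydrogen and a dimethoxymethyl group, and O4 is the carbonyl oxygen. Two bonds form: C8-C5 joins the methylene end to the aldehyde carbon, and C6-O4 joins the sulfur-bearing end to the oxygen. In the product, C6 therefore holds both sulfur and oxygen, while C5 holds the ring oxygen and the dimethoxymethyl group. C5-O4 drops to a single bond, as do C2-C6 and C8-C9, and C9-C2 rises to a double bond.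

The step drawn here, read from left to right, is a hetero-Diels-Alder reaction of a diene with a heterodienophile.

The saddle point of this step is exo with respect to the dimethoxymethyl group, and at it the reacting atoms form a ring of six atoms. That structure and the minima on both sides were optimised at B3LYP-D3(BJ)/def2-SVP, and every other level is a single point on those same structures. How high is the barrier at each level, what reaction energy does each level give, and how far does each barrier stand from the one at the geometry's own level?

Here the level is B3LYP-D3(BJ)/def2-SVP in the gas phase, energies are told in electronic energy and a barrier is measured from the separated molecules, save where something else is named. The geometry's own level gives the step a barrier of 9.4 kcal/mol above the separated molecules, in electronic energy at B3LYP-D3(BJ)/def2-SVP in the gas phase. Its near namesake comes next, with a barrier of 19.0 kcal/mol above the separated molecules, in electronic energy at B3LYP/6-31G(d)//B3LYP-D3(BJ)/def2-SVP in the gas phase. Two further levels share the basis set of the geometry's level. One of them gives a barrier of 7.5 kcal/mol above the separated molecules, in electronic energy at PBE0-D3(BJ)/def2-SVP//B3LYP-D3(BJ)/def2-SVP in the gas phase, and the other gives a barrier of 13.2 kcal/mol above the separated molecules, in electronic energy at ωB97X-D/def2-SVP//B3LYP-D3(BJ)/def2-SVP in the gas phase. The remaining pair share a second basis set. The calculation there finds a barrier of 16.4 kcal/mol above the separated molecules, in electronic energy at M06-2X/def2-TZVP//B3LYP-D3(BJ)/def2-SVP in the gas phase, and beside it stands a barrier of 16.0 kcal/mol above the separated molecules, in electronic energy at ωB97M-V/def2-TZVP//B3LYP-D3(BJ)/def2-SVP in the gas phase.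

Now the whole step, from the two starting molecules to the ring product. The geometry's own level has a reaction energy that comes to -33.6 kcal/mol between the separate, relaxed molecules of the two sides, in electronic energy at B3LYP-D3(BJ)/def2-SVP in the gas phase. Its near namesake has a reaction energy that comes to -24.0 kcal/mol between the separate, relaxed molecules of the two sides, in electronic energy at B3LYP/6-31G(d)//B3LYP-D3(BJ)/def2-SVP in the gas phase. On the shared basis set there is a reaction energy that comes to -42.1 kcal/mol between the separate, relaxed molecules of the two sides, in electronic energy at PBE0-D3(BJ)/def2-SVP//B3LYP-D3(BJ)/def2-SVP in the gas phase, and next to it a reaction energy that comes to -39.3 kcal/mol between the separate, relaxed molecules of the two sides, in electronic energy at ωB97X-D/def2-SVP//B3LYP-D3(BJ)/def2-SVP in the gas phase. The second basis set brings a reaction energy that comes to -33.3 kcal/mol between the separate, relaxed molecules of the two sides, in electronic energy at M06-2X/def2-TZVP//B3LYP-D3(BJ)/def2-SVP in the gas phase, and then a reaction energy that comes to -33.8 kcal/mol between the separate, relaxed molecules of the two sides, in electronic energy at ωB97M-V/def2-TZVP//B3LYP-D3(BJ)/def2-SVP in the gas phase.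

How far does each barrier stand from the geometry's own level? Taking the levels in the same order, with B3LYP-D3(BJ)/def2-SVP as the reference, B3LYP/6-31G(d)//B3LYP-D3(BJ)/def2-SVP gives a barrier, counted from the separated molecules, that is 9.6 kcal/mol higher, in electronic energy in the gas phase. On the shared basis set, with B3LYP-D3(BJ)/def2-SVP as the reference, PBE0-D3(BJ)/def2-SVP//B3LYP-D3(BJ)/def2-SVP gives a barrier, counted from the separated molecules, that is 1.9 kcal/mol lower, in electronic energy in the gas phase. For the other level on that basis set, with B3LYP-D3(BJ)/def2-SVP as the reference, ωB97X-D/def2-SVP//B3LYP-D3(BJ)/def2-SVP gives a barrier, counted from the separated molecules, that is 3.8 kcal/mol higher, in electronic energy in the gas phase. Turning to the second basis set, with B3LYP-D3(BJ)/def2-SVP as the reference, M06-2X/def2-TZVP//B3LYP-D3(BJ)/def2-SVP gives a barrier, counted from the separated molecules, that is 7.0 kcal/mol higher, in electronic energy in the gas phase. Finally, with B3LYP-D3(BJ)/def2-SVP as the reference, ωB97M-V/def2-TZVP//B3LYP-D3(BJ)/def2-SVP gives a barrier, counted from the separated molecules, that is 6.6 kcal/mol higher, in electronic energy in the gas phase.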